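`CC(C)(O)C(O)/[NH+:2]=[C-:6]/C.[CH4:4]`

Two bonds have to be made here, C6-H4 and C6-C4, and one has to be broken, C4-H4, and this is the reaction as drawn: `CC(C)(O)C(O)/[NH+:2]=[C-:6]/C.[CH4:4]>>CC(C)(O)C(O)[NH:2][CH:6](C)[CH3:4]`. Take the partners in turn. In `C/[C-:6]=[NH+:2]/C(O)C(C)(C)O` the atom C6 carries a methyl group and a formal negative charge, and it is joined by a double bond to N2, which carries a formal positive charge and one hydrogen. The other substituent on N2 is a carbon with a hydroxyl group, and next to that carbon stands a carbon with a second hydroxyl group and two methyl groups. The other partner is methane, `[CH4:4]`, with C4 as its carbon and H4 as one of its four hydrogens.

Now read the right-hand side, `C[CH:6]([CH3:4])[NH:2]C(O)C(C)(C)O`. What has become of methane? Its carbon C4 and its hydrogen H4 both stand on C6, which now holds two methyl groups, the former H4 and N2. So one atom, C6, takes up both fragments of methane. C6-N2 drops to a single bond, and neither formal charge is left. The chain with the two hydroxyl groups goes through as drawn.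

The three bonds to watch are C6-H4, C6-C4 and C4-H4. What do you want to know about them? Where on the path does the transition state lie? Do the bonds change together or one after the other? How high is the barrier?

We need two conventions for the walk. The level is B3LYP-D3(BJ)/def2-SVP in the gas phase and the energies are given in electronic energy, unless something else is named; a barrier is counted from the complex of the two partners. The bond orders are of Wiberg's kind, in the IAO basis and the charges are IAO charges.

We follow the stretch of the path in which the bonds change. Begin at its reactant end and look at the atoms around H4: how far is H4 from C6, how far is C4 from C6, and what bond order joins H4 to C4? 1% into the stretch of the path in which the bonds change, the electronic energy at B3LYP-D3(BJ)/def2-SVP in the gas phase stands at 6.7 kcal/mol above the complex of the two partners; C6-H4 is 1.94 Å long (bond order 0.07), C6-C4 is 2.79 Å long (0.06), C4-H4 is 1.10 Å long (0.90).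

Now turn to the top of the climb. Where does it lie? The transition state lies at 53% of the stretch of the path in which the bonds change, and judged by how far the bond changes have come, the transition state is late. C6, H4 and C4 form a ring of three atoms at the transition state, and C6-N2 lies outside it. Look at the three sides of that ring. 53% into the stretch of the path in which the bonds change, the electronic energy at B3LYP-D3(BJ)/def2-SVP in the gas phase stands at 29.6 kcal/mol above the complex of the two partners; C6-H4 is 1.18 Å long (bond order 0.68), C6-C4 is 2.36 Å long (0.51), C4-H4 is 1.55 Å long (0.25). The point at 53% of that stretch is not the path's end: its energy stands 73.1 kcal/mol above the minimum at the product end of the path. The step has a reaction energy of -43.5 kcal/mol in electronic energy between the minima at the two ends of the path at B3LYP-D3(BJ)/def2-SVP in the gas phase.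

How high is that climb? The calculation finds a barrier of 29.6 kcal/mol in electronic energy above the complex of the two partners at B3LYP-D3(BJ)/def2-SVP in the gas phase. Beside it stands a barrier of 36.9 kcal/mol in electronic energy above the complex of the two partners at ωB97M-V/def2-TZVP//B3LYP-D3(BJ)/def2-SVP in the gas phase.

Back to the remaining question: do the bonds change together or one after the other? Follow each bond on its own along the stretch. C6-H4 reaches half of its change at 46% of the stretch of the path in which the bonds change, C4-H4 reaches half of its change at 46% of that stretch, and C6-C4 reaches half of its change at 53% of that stretch. Which bonds have come further at the transition state? At the transition state, C6-H4 is further along than C6-C4, and at the transition state, C6-C4 is less advanced than C4-H4. And how many stages does the path have? The path runs in one stage.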